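What barrier and what transition state belong to the step `CO[B:4](OC)[CH2:8][C:7](c1ccc([N+](=O)[O-])cc1)=[O:2]>>CO[B:4](OC)[O:2][C:7](c1ccc([N+](=O)[O-])cc1)=[CH2:8]`?

The forecaster could see the structures, the bonds that change, the level and the medium, and it could see no number of the calculation. In the reactant, B4 carries two methoxy groups and is bonded to C8, the methylene carbon next to the carbonyl carbon C7. C7 holds O2 and a benzene ring with a nitro group in the para position. In the product, B4 is bonded to O2, and C8 is a methylene end doubly bonded to C7. Boron keeps its two methoxy groups, and the ring stays on C7 on both sides. So B4-O2 forms and B4-C8 breaks, C8-C7 rises to a double bond and C7-O2 drops to a single bond.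

As drawn, from left to right, this step is a 1,3-shift of boron from carbon to oxygen in an alpha-boryl ketone.

The forecaster reasoned that the step would run strongly downhill because a boron-oxygen bond should be much stronger than a boron-carbon bond and because the product would have a carbon-carbon double bond conjugated with the ring. The forecaster thought that the carbonyl and the para nitro group would help C8 take up electron density as boron departs. It expected the two methoxy groups to reduce the Lewis acidity of boron, and it expected the nitro group to reduce the basicity of O2. The forecaster judged that these two effects would raise the barrier somewhat. The forecaster concluded that the strong drive and the closeness of O2 to B4 would keep the barrier in check. The forecaster reasoned that such a markedly exothermic step should have an early transition state. It expected the B4-C8 bond to be stretched only in part, and it expected the forming B4-O2 bond to be still long.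

The calculated energies come next. Unless something else is named, an energy here is an electronic energy at ωB97M-V/def2-TZVP on geometries from B3LYP-D3(BJ)/def2-SVP in the gas phase, and a barrier is counted from the reactant at its lowest located minimum. For the step as a whole, the calculation gives a reaction energy in electronic energy between the separate, relaxed molecules of the two sides at ωB97M-V/def2-TZVP//B3LYP-D3(BJ)/def2-SVP in the gas phase that comes to -10.4 kcal/mol. The passage over the saddle point costs a barrier of 27.8 kcal/mol in electronic energy above the reactant at its lowest located minimum at ωB97M-V/def2-TZVP//B3LYP-D3(BJ)/def2-SVP in the gas phase. The blind forecast of 14.0 kcal/mol for the barrier in electronic energy above the reactant at its lowest located minimum at ωB97M-V/def2-TZVP//B3LYP-D3(BJ)/def2-SVP in the gas phase was 13.8 kcal/mol too low.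

The path runs in one stage, and the transition state has a single imaginary frequency of 509i cm-1. Of the stretching of the two forming and breaking bonds in the imaginary mode, B4-C8 makes up 69%. On the breaking side, the path has a B4-C8 distance of 1.60 Å at the reactant end of the path and a B4-C8 distance of 1.88 Å at the transition state. The forecast of 1.78 Å for B4-C8 was 0.10 Å too short, which counts as a hit. For the forming bond, the optimised structure shows a B4-O2 distance of 1.60 Å. The forecast of 1.92 Å for B4-O2 was 0.32 Å too long. The far end of the path has a B4-O2 distance of 1.38 Å at the product end of the path.

Bond orders are Wiberg bond orders in the IAO basis and charges are IAO charges, at B3LYP-D3(BJ)/def2-SVP. The two bonds at boron appear as B4-O2 with a bond order of 0.62 at the transition state and B4-C8 with a bond order of 0.50. Along the carbon-carbon-oxygen chain, the computed structure has C8-C7 with a bond order of 1.31 and C7-O2 with a bond order of 1.31. In terms of progress, B4-O2 has covered 59% of the way to its product bond order, and B4-C8 has covered 45% of the way to its product bond order. On average the two forming and breaking bonds stand at 52% of their change in bond order. As to the look of the saddle point, the blind forecast that the transition state would be early does not hold: the transition state is central.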